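Student: How high is the barrier when this amine hands two hydrogens to the nitroso compound, and what does the transition state look like?

Tutor: Let us begin with somebody who saw only the structures. The forecaster pictured one cyclic pass in which both hydrogens would travel from the amine to the nitroso partner. It reasoned that the cleavage of the carbon-hydrogen bond would be the costly part of the ring, and that the barrier should be set largely by that part. The forecaster thought the transfer of the amino hydrogen between the two nitrogens should be the easier one. From that it expected this hydrogen to sit roughly midway at the saddle point, and it expected the forming bond to be a little longer than the breaking one. The forecaster judged that the step should release some energy, and that this should be balanced by a carbon-hydrogen cleavage that would trail slightly. On that balance it guessed a central transition state.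

Now the molecules themselves. In the naming used below, partner A is `CC[CH:9](C)[NH2:7]`, which bears H7, H9, N7 and C9, and partner B is `[NH:2]=[O:5]`, which bears N2 and O5. The whole change reads `CC[CH:9](C)[NH2:7].[O:5]=[NH:2]>>[H]/[N:7]=[C:9](\C)CC.[NH2:2][OH:5]`. Two bonds form, N2-H7 and O5-H9. Two bonds break, N7-H7 and C9-H9. In the drawn structures C9-N7 rises to a double bond and N2-O5 drops to a single bond. The atoms N7, H7, N2, O5, H9 and C9 make up a ring of six atoms at the transition state. The products are `[H]/N=C(\C)CC` and `NO`.

The geometry comes before any energy. Take the hydrogen that moves between the two nitrogens. The optimised saddle point has N2-H7 measuring 1.43 Å at the transition state. On this length, the forecast of 1.32 Å for N2-H7 was 0.11 Å too short, which counts as a hit. The bond that this hydrogen leaves starts as N7-H7 measuring 1.02 Å at the reactant end of the path, and the calculation finds N7-H7 measuring 1.16 Å at the transition state. The forecast of 1.22 Å for N7-H7 was 0.06 Å too long, which counts as a hit.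

The other hydrogen, H9, travels from carbon to oxygen. Here the saddle point shows C9-H9 measuring 1.40 Å and O5-H9 measuring 1.18 Å.

Lengths tell only part of how far a bond has come, and bond orders tell the rest. A word on definitions: bond orders are Wiberg bond orders in the IAO basis and charges are IAO charges, at B3LYP-D3(BJ)/def2-SVP. For the nitrogen side of the ring, N2-H7 has made 33% of its change in bond order at the transition state, and N7-H7 has made 33% of its change in bond order. For the side that carries H9, O5-H9 has made 66% of its change in bond order, and C9-H9 has made 59% of its change in bond order. Across the ring, C9-H9 is further along than N7-H7 at the transition state, and at the transition state, N2-H7 is less advanced than O5-H9. So the forecaster's guess that the carbon-hydrogen cleavage would trail slightly does not hold. Over all four, the four forming and breaking bonds have made 48% of their change in bond order on average at the transition state. That brings us to where the saddle point lies on the path: the blind forecast that the transition state would be central holds: the saddle point is central.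

Your question on the height remains. The convention for the energies is this: barriers are counted from the complex of the two partners; unless something else is named they are given in electronic energy, in the gas phase, at ωB97M-V/def2-TZVP//B3LYP-D3(BJ)/def2-SVP. The end points of the path are connected by a -22.0 kcal/mol reaction energy in electronic energy between the minima at the two ends of the path at ωB97M-V/def2-TZVP//B3LYP-D3(BJ)/def2-SVP in the gas phase. The climb to the saddle point comes out as a barrier of 29.2 kcal/mol in electronic energy above the complex of the two partners at ωB97M-V/def2-TZVP//B3LYP-D3(BJ)/def2-SVP in the gas phase. As for that number, the blind forecast of 28.0 kcal/mol for the barrier in electronic energy above the complex of the two partners at ωB97M-V/def2-TZVP//B3LYP-D3(BJ)/def2-SVP in the gas phase was 1.2 kcal/mol too low, which counts as a hit.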